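Which bonds between the labelled atoms have to be made, and which have to give way, in `FC(F)(F)[C:6]#[N+:5][O-:1].FC(F)(F)Oc1ccc([C:9]#[N:3])cc1>>FC(F)(F)Oc1ccc(-[c:9]2[o:1][n:5][c:6](C(F)(F)F)[n:3]2)cc1`? As drawn, from left to right, this step is a 1,3-dipolar cycloaddition of a nitrile oxide to a nitrile.

Read the labels with me. Two bonds form, C6-N3 and O1-C9, and you will find neither of them in the reactants. No bond breaks outright in the drawing. What about the others? C6-N5 is a triple bond in the nitrile oxide, and N3-C9 is a triple bond in the nitrile. In the product, as you can draw it, each of them is a double bond of the ring. N5-O1 is drawn as a single bond on both sides.

Now take the molecules one at a time. What is `[O-:1][N+:5]#[C:6]C(F)(F)F`? It is a nitrile oxide, a chain of three atoms, C6, N5 and O1, with a formal positive charge on N5 and a formal negative charge on O1. What does C6 carry? A trifluoromethyl group, and that is its only substituent. O1 is the end of the chain and carries nothing.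

The other molecule, `[N:3]#[C:9]c1ccc(OC(F)(F)F)cc1`, is a benzonitrile. Its cyano group is made of C9 and N3. C9 is bonded to a carbon of the benzene ring, and N3 is the terminal atom, with no substituent at all. Para to the cyano group, across the benzene ring, stands a trifluoromethoxy group.

Which end meets which? You can read it from the labels: C6 of the nitrile oxide binds N3 of the nitrile, and O1 of the nitrile oxide binds C9 of the nitrile. At the saddle point the reacting atoms form a ring of five atoms: C6, N5, O1, C9 and N3.

And what comes out? The product, `FC(F)(F)Oc1ccc(-[c:9]2[n:3][c:6](C(F)(F)F)[n:5][o:1]2)cc1`, has a five-membered ring, and going round it you meet O1, N5, C6, N3 and C9. Two of these ring atoms bear substituents. C6 still bears the trifluoromethyl group, and C9 still bears the benzene ring with its trifluoromethoxy group. N3 now stands between C6 and C9, and O1 stands between N5 and C9.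

Energies are electronic, at B3LYP-D3(BJ)/def2-SVP in the gas phase, counted from the complex of the two partners; how far a bond has come means the share made of its change in Wiberg bond order between the path's two ends. The barrier comes to 16.7 kcal/mol, the reaction energy to -53.6 kcal/mol. The saddle point has C6-N3 at 1.94 Å (bond order 0.35) and O1-C9 at 2.54 Å (bond order 0.15). There the two forming bonds have come 21% of their way on the mean; in its class, 59 steps computed alike, the median is 21% and eight of ten lie between 19% and 23%: this step lies inside that span. Up to a reaction energy of -52.5 kcal/mol, their median, these steps make up the more downhill half, with saddle points at a median of 20%; the other half at 22%: in this class the bonds have come less far at the saddle points of the more downhill steps; this step is of the more downhill half. Three classes, computed alike and ordered by their median reaction energies, each with that median and, behind it, the median of how far the bonds have come at its saddle points: this step's class, 59 steps: -52.5 kcal/mol, 21%; a 1,3-dipolar cycloaddition of a nitrone to a nitrile, 57 steps: -16.6 kcal/mol, 40%; an uncatalysed transfer of two hydrogens from an alcohol to a carbonyl group, 93 steps: +5.8 kcal/mol, 51%. Eight of ten or more of the steps of this step's class keep within 2 points of its median; allow for as much on a next step of the class; less far the more downhill that next step is.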